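The bonds to be made and broken are named by the labels of `c1(Br)cc(Oc2c(Br)cc(c(Br)[c:8]2[O-:5])Br)c(c(c1)Br)OC.[CH3:3][Cl:7]>>c1c(Br)c(Br)[c:8]([O:5][CH3:3])c(c1Br)Oc1c(OC)c(Br)cc(c1)Br.[Cl-:7]`: O5-C3 forms and C3-Cl7 breaks. The substrate is a diaryl ether: one ring bears a methoxy group and two bromines, the other three bromines and the oxygen O5 on C8, and O5 carries the formal negative charge. The chloromethane supplies the methyl carbon C3. In the product O5 is bonded to both C8 and C3, its formal charge is gone, and Cl7 stands alone as chloride. The drawing shows a halide displacement at carbon by an aryloxide.

How high is the saddle point of this step? Does one number answer that, or does the answer depend on the kind of energy and on the zero of the count?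

For what follows, the scale is gas-phase electronic energy, from the separate molecules, unless said otherwise. Energies and geometries come from a neural network potential, OrbMol v2. In the calculation the step has a 14.5 kcal/mol barrier above the isolated molecules, in electronic energy. The barrier is that of a single initial conformer.

The next kind of energy here is free energy, and its low modes are treated after Grimme: each vibration's entropy lies between that of a harmonic oscillator and that of a free rotor, the softer vibration coming closer to the rotor, while zero-point energy and enthalpy stay harmonic. The computed step then has a 26.7 kcal/mol barrier above the separate molecules, in free energy (low modes after Grimme, 298 K, 1 atm). On the scale of free energy, the barrier from the isolated molecules stands 12.2 kcal/mol higher than in electronic energy.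

Two partners offer a second zero beside the isolated molecules. How far apart do the two lie? Counting from the complex of the two partners instead of the isolated molecules adds 8.3 kcal/mol to the electronic barrier. That places the step at a 22.8 kcal/mol barrier above the two partners' complex, in electronic energy. The free-energy counterpart is a 25.1 kcal/mol barrier above the complex of the two partners, in free energy. The potential approximates ωB97M-V/def2-TZVPD.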